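`C1CC1[C@@H:9]([O:4][CH:7]=[CH2:8])[CH:1]=[CH2:5]`

The bonds change in a ring of six atoms, C5, C1, C9, O4, C7, C8 and back to C5, a chair at the transition state. Notes to self on the reactant, `C1CC1[C@@H:9]([O:4][CH:7]=[CH2:8])[CH:1]=[CH2:5]`: these six atoms already form an open chain, and the one gap in the ring lies between its two terminal methylene carbons, C5 and C8. Reading along the chain, C8 is doubly bonded to C7, C7 carries O4, O4 is joined to C9, C9 is joined to C1, and C1 is doubly bonded to C5. The molecule is an ether with a vinyl group on one side of the oxygen. On the other side sits a stereogenic carbon, C9, holding a hydrogen, a vinyl group and a cyclopropyl group. That cyclopropyl group is the one substituent on the six reacting atoms; C1 and C7 carry one hydrogen each, C5 and C8 two each. The three-membered ring is untouched on both sides of the arrow.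

In one step, C8-C5 forms and O4-C9 breaks. C7-O4 rises to a double bond, C9-C1 rises to a double bond, and C8-C7 and C1-C5 each drop to a single bond. The full change, atom by atom, is `C1CC1[C@@H:9]([O:4][CH:7]=[CH2:8])[CH:1]=[CH2:5]>>C1CC1/[CH:9]=[CH:1]\[CH2:5][CH2:8][CH:7]=[O:4]`.

The product, `[O:4]=[CH:7][CH2:8][CH2:5]/[CH:1]=[CH:9]\C1CC1`, is an open-chain aldehyde. C7 is the aldehyde carbon, and C8 and C5 are now two neighbouring methylene groups in the chain. The cyclopropyl group stays on C9, which now has three neighbours and is an alkene carbon at the end of the chain opposite the aldehyde. As drawn, the cyclopropyl group and C5 lie on the same side of the alkene.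

For this reaction's class there is a card, counted over 41 reactions that we computed ourselves; as drawn, each is a Claisen-type [3,3]-sigmatropic rearrangement of an allyl vinyl or allyl aryl ether, sulfide or amine, and each has a path that joins its two ends; all of them are computed here along the path that passes through a chair-shaped saddle point and forms the new stereogenic double bond in the (Z) form, and start from a 4-substituted allyl vinyl ether. The level is ωB97M-V/def2-TZVP//B3LYP-D3(BJ)/def2-SVP in the gas phase, the energies are electronic, and a barrier counts from the minimum at the reactant end of the path. Eight of ten barriers of the card lie between 26.7 kcal/mol and 30.9 kcal/mol; the median is 29.2 kcal/mol. With each member left out in turn, the median of the others misses its barrier by 1.4 kcal/mol on the mean and comes within two kcal/mol for 78% of them. This reaction's own estimate, made without it, is 29.0 kcal/mol. The barrier from the calculation itself is 30.6 kcal/mol. Among the card's barriers this one lies inside the span that holds eight of ten. The estimate is 1.6 kcal/mol too low; this miss is about as large as the card's mean error, 1.4 kcal/mol. At the saddle point, for C8-C5 the card's middle eight tenths run from 2.36 Å to 2.49 Å, the card's estimate is 2.44 Å, the calculated length 2.43 Å; for O4-C9 the card's middle eight tenths run from 1.90 Å to 1.97 Å, the card's estimate is 1.95 Å, the calculated length 1.97 Å. The saddle point is central, judged by how far the bond changes have come.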